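The aryl group is what stands out in `Fc1cccc([C@@H:5]2[CH:7]=[CH:3][S:9]2)c1>>Fc1cccc(/[CH:5]=[CH:7]/[CH:3]=[S:9])c1`: C5, the saturated carbon of the ring, carries one hydrogen and a phenyl ring with a fluorine meta to the point of attachment, and C5 is a stereocentre as drawn. C7 and C3 each carry one hydrogen. The step drawn here, read from left to right, is a four-electron ring opening of a 2H-thiete. The reactant has a four-membered ring made of C5, C7, C3 and S9, with a double bond between C3 and C7 and the sulfur bonded to both C3 and C5. The S9-C5 bond breaks, and the ring opens. C3-C7 drops to a single bond, C7-C5 rises to a double bond, and S9-C3 rises to a double bond. The product is an open-chain thioaldehyde: C5 is now an alkene carbon, its aryl group drawn trans to C3 across the new double bond, and S9 is now a terminal sulfur bonded to C3 alone. Barriers from the reactant at its lowest located minimum, in electronic energy, in the gas phase, on geometries optimised at B3LYP-D3(BJ)/def2-SVP. At B3LYP/def2-SVP this step's barrier is 14.4 kcal/mol, at B3LYP-D3(BJ)/def2-SVP 15.1 kcal/mol: a move by +0.7 kcal/mol. Among the 106 steps of its class computed alike the median move is +0.2 kcal/mol; between -0.5 kcal/mol and +0.7 kcal/mol lie eight of ten: this step lies at the upper edge of that span. The class's median move, +0.2 kcal/mol, is slight, and the allowance is what counts; take the barrier at B3LYP/def2-SVP of a next step computed alike and add the median of its class; the barrier at B3LYP-D3(BJ)/def2-SVP should lie within 0.7 kcal/mol of that: in the class itself that held for eight of ten or more of the steps. Left as they are, this step's two barriers are 0.7 kcal/mol apart; the class's median added gives a sum of 14.6 kcal/mol, 0.5 kcal/mol away: within the allowance. The 106 steps counted include this step. This step's barrier is better taken from ωB97M-V/def2-TZVP, which on the same geometries gives 22.8 kcal/mol.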